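`C[B:5](C)[CH2:3][C:8](c1ccc(C(F)(F)F)cc1)=[O:9]`

Two methyl groups sit on boron, B5, and B5 sits on the methylene carbon C3. C3 is bonded to the carbonyl carbon C8, which carries O9 and a benzene ring with a trifluoromethyl group at its para position. Between boron and oxygen stand two atoms, C3 and C8.

The step as drawn is `C[B:5](C)[CH2:3][C:8](c1ccc(C(F)(F)F)cc1)=[O:9]>>C[B:5](C)[O:9][C:8](c1ccc(C(F)(F)F)cc1)=[CH2:3]`. As drawn, from left to right, this step is a 1,3-shift of boron from carbon to oxygen in an alpha-boryl ketone. Both sides can be read directly: B5-O9 forms, B5-C3 breaks, C3-C8 rises to a double bond, and C8-O9 drops to a single bond.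

A drawing carries no energy, and three things have to be known. How high is the saddle point? What does the whole step release or cost? How much of each number belongs to the level that produced it? The saddle point and the minima on both sides were optimised at B3LYP-D3(BJ)/def2-SVP in the gas phase, and every other level here is a single point on those structures.

What follows is electronic energy at B3LYP-D3(BJ)/def2-SVP in the gas phase wherever nothing else is named, with each barrier counted from the reactant at its lowest located minimum. The calculation finds a barrier in electronic energy above the reactant at its lowest located minimum at B3LYP-D3(BJ)/def2-SVP in the gas phase that comes to 9.7 kcal/mol. Across the whole step comes a reaction energy in electronic energy between the separate, relaxed molecules of the two sides at B3LYP-D3(BJ)/def2-SVP in the gas phase that comes to -17.4 kcal/mol.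

What happens to these two numbers when one part of the level's name is changed? The first variant gives a barrier in electronic energy above the reactant at its lowest located minimum at B3LYP/def2-SVP//B3LYP-D3(BJ)/def2-SVP in the gas phase that comes to 8.8 kcal/mol. Its companion for the whole step is a reaction energy in electronic energy between the separate, relaxed molecules of the two sides at B3LYP/def2-SVP//B3LYP-D3(BJ)/def2-SVP in the gas phase that comes to -17.7 kcal/mol. Going from B3LYP-D3(BJ)/def2-SVP to B3LYP/def2-SVP//B3LYP-D3(BJ)/def2-SVP, in electronic energy in the gas phase, moves the barrier, counted from the reactant at its lowest located minimum, by 0.9 kcal/mol, which counts as about the same.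

And with another basis set? Here the saddle point carries a barrier in electronic energy above the reactant at its lowest located minimum at B3LYP-D3(BJ)/6-31G(d)//B3LYP-D3(BJ)/def2-SVP in the gas phase that comes to 9.9 kcal/mol, and the two ends are separated by a reaction energy in electronic energy between the separate, relaxed molecules of the two sides at B3LYP-D3(BJ)/6-31G(d)//B3LYP-D3(BJ)/def2-SVP in the gas phase that comes to -16.9 kcal/mol. Going from B3LYP-D3(BJ)/def2-SVP to B3LYP-D3(BJ)/6-31G(d)//B3LYP-D3(BJ)/def2-SVP, in electronic energy in the gas phase, moves the barrier, counted from the reactant at its lowest located minimum, by 0.2 kcal/mol, which counts as about the same.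

What does a different functional give on the same structures? One answer is a barrier in electronic energy above the reactant at its lowest located minimum at PBE0-D3(BJ)/def2-SVP//B3LYP-D3(BJ)/def2-SVP in the gas phase that comes to 7.3 kcal/mol, beside a reaction energy in electronic energy between the separate, relaxed molecules of the two sides at PBE0-D3(BJ)/def2-SVP//B3LYP-D3(BJ)/def2-SVP in the gas phase that comes to -15.4 kcal/mol. Going from B3LYP-D3(BJ)/def2-SVP to PBE0-D3(BJ)/def2-SVP//B3LYP-D3(BJ)/def2-SVP, in electronic energy in the gas phase, lowers the barrier, counted from the reactant at its lowest located minimum, by 2.4 kcal/mol.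

Keeping that functional, what does a further basis set give? The saddle point now has a barrier in electronic energy above the reactant at its lowest located minimum at PBE0-D3(BJ)/def2-TZVP//B3LYP-D3(BJ)/def2-SVP in the gas phase that comes to 8.2 kcal/mol, beside a reaction energy in electronic energy between the separate, relaxed molecules of the two sides at PBE0-D3(BJ)/def2-TZVP//B3LYP-D3(BJ)/def2-SVP in the gas phase that comes to -15.2 kcal/mol. Going from B3LYP-D3(BJ)/def2-SVP to PBE0-D3(BJ)/def2-TZVP//B3LYP-D3(BJ)/def2-SVP, in electronic energy in the gas phase, lowers the barrier, counted from the reactant at its lowest located minimum, by 1.5 kcal/mol.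

One level remains, and both parts of its name are new. For this saddle point the calculation reports a barrier in electronic energy above the reactant at its lowest located minimum at ωB97X-D/6-311+G(d,p)//B3LYP-D3(BJ)/def2-SVP in the gas phase that comes to 13.0 kcal/mol, beside a reaction energy in electronic energy between the separate, relaxed molecules of the two sides at ωB97X-D/6-311+G(d,p)//B3LYP-D3(BJ)/def2-SVP in the gas phase that comes to -12.8 kcal/mol. Going from B3LYP-D3(BJ)/def2-SVP to ωB97X-D/6-311+G(d,p)//B3LYP-D3(BJ)/def2-SVP, in electronic energy in the gas phase, raises the barrier, counted from the reactant at its lowest located minimum, by 3.3 kcal/mol.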